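The ring of atoms in which the bonds change can be read off the step as drawn: `CO[B:8](OC)[CH2:1][C:3]#[C:6]C(C)C.[CH2:2]=[O:5]>>CO[B:8](OC)[O:5][CH2:2][C:6](C(C)C)=[C:3]=[CH2:1]`. As drawn, from left to right, this step is a propargylboration of an aldehyde, in which the far end of the triple bond takes the carbonyl carbon over a ring of six. What has to be known about that ring? Its members, to begin with: at the saddle point the reacting atoms form a ring of six, B8, C1, C3, C6, C2 and O5. Around it C6-C2 forms, B8-O5 forms and C1-B8 breaks. C3-C1 rises to a double bond, and O5-C2 drops to a single bond. C6-C3, a triple bond in the reactant as drawn, stands as a double bond in the product.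

Where do the structures come from? The saddle point and the minima on both sides were optimised at B3LYP-D3(BJ)/def2-SVP, and every other level here is a single point on those geometries. That leaves three open questions. How high is the barrier? How far does that number differ from level to level? And how far does the reaction energy differ? What follows is electronic energy at B3LYP-D3(BJ)/def2-SVP in the gas phase wherever nothing else is named, with each barrier counted from the complex of the two partners.

What does another basis set do at this saddle point? Going from B3LYP-D3(BJ)/def2-SVP to B3LYP-D3(BJ)/6-31G(d)//B3LYP-D3(BJ)/def2-SVP, in electronic energy in the gas phase, moves the barrier, counted from the complex of the two partners, by 0.3 kcal/mol, which counts as about the same. A sceptic asks the same of a third basis set: going from B3LYP-D3(BJ)/def2-SVP to B3LYP-D3(BJ)/def2-TZVP//B3LYP-D3(BJ)/def2-SVP, in electronic energy in the gas phase, raises the barrier, counted from the complex of the two partners, by 2.2 kcal/mol. What happens when functional and basis set are both exchanged? Going from B3LYP-D3(BJ)/def2-SVP to M06-2X/6-311+G(d,p)//B3LYP-D3(BJ)/def2-SVP, in electronic energy in the gas phase, raises the barrier, counted from the complex of the two partners, by 2.3 kcal/mol. Two levels remain to be checked. Going from B3LYP-D3(BJ)/def2-SVP to ωB97X-D/6-311+G(d,p)//B3LYP-D3(BJ)/def2-SVP, in electronic energy in the gas phase, raises the barrier, counted from the complex of the two partners, by 4.7 kcal/mol. With one further basis set, going from B3LYP-D3(BJ)/def2-SVP to ωB97X-D/def2-TZVP//B3LYP-D3(BJ)/def2-SVP, in electronic energy in the gas phase, raises the barrier, counted from the complex of the two partners, by 4.4 kcal/mol.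

Shifts alone leave the reader asking for the barriers themselves, so what are they? On the geometries optimised at B3LYP-D3(BJ)/def2-SVP, the saddle point's and those of the minima on both sides, the barrier in electronic energy above the complex of the two partners in the gas phase comes to 7.4 kcal/mol at B3LYP-D3(BJ)/def2-SVP, 7.1 kcal/mol at B3LYP-D3(BJ)/6-31G(d), 9.6 kcal/mol at B3LYP-D3(BJ)/def2-TZVP, 9.7 kcal/mol at M06-2X/6-311+G(d,p), 12.1 kcal/mol at ωB97X-D/6-311+G(d,p) and 11.8 kcal/mol at ωB97X-D/def2-TZVP.

One question remains: how far apart in energy do the two ends of the path lie? The calculation arrives at a -43.0 kcal/mol reaction energy in electronic energy between the minima at the two ends of the path at B3LYP-D3(BJ)/def2-SVP in the gas phase. Beside it stands a -43.0 kcal/mol reaction energy in electronic energy between the minima at the two ends of the path at B3LYP-D3(BJ)/6-31G(d)//B3LYP-D3(BJ)/def2-SVP in the gas phase. Next comes a -40.2 kcal/mol reaction energy in electronic energy between the minima at the two ends of the path at B3LYP-D3(BJ)/def2-TZVP//B3LYP-D3(BJ)/def2-SVP in the gas phase. Then there is a -41.3 kcal/mol reaction energy in electronic energy between the minima at the two ends of the path at M06-2X/6-311+G(d,p)//B3LYP-D3(BJ)/def2-SVP in the gas phase. The series continues with a -39.8 kcal/mol reaction energy in electronic energy between the minima at the two ends of the path at ωB97X-D/6-311+G(d,p)//B3LYP-D3(BJ)/def2-SVP in the gas phase. It closes with a -40.6 kcal/mol reaction energy in electronic energy between the minima at the two ends of the path at ωB97X-D/def2-TZVP//B3LYP-D3(BJ)/def2-SVP in the gas phase.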